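The reactant `CC[C:5]1=[CH:1][C@@H:7](C)[C:3](=[O:8])[CH2:4]1` is a five-membered carbon ring with a ketone in it. C3 bears the carbonyl oxygen O8 and has two ring neighbours, C7 and C4. C7 carries a methyl group and one hydrogen and is a stereocentre, while C4 is a methylene group. C5 carries an ethyl group and is joined to C1, which bears one hydrogen, by the ring's double bond. C1 is bonded to C7 and C5 to C4, so each ring neighbour of the carbonyl carbon stands next to one end of the double bond.

The reaction as drawn is `CC[C:5]1=[CH:1][C@@H:7](C)[C:3](=[O:8])[CH2:4]1>>CC[C:5](/[CH:1]=[CH:7]/C)=[CH2:4].[C-:3]#[O+:8]`. The carbonyl unit leaves the ring as carbon monoxide, and the four other ring carbons stay behind as an open chain. Two bonds break, C7-C3 and C4-C3, and no bond forms between atoms that were apart in the reactant. In the same step C7-C1 rises to a double bond and C5-C4 rises to a double bond. C1-C5 drops to a single bond, and C3-O8 rises to the triple bond of carbon monoxide. The product chain is a conjugated diene with a terminal methylene group at C4, and C5 keeps the ethyl group. C7 is a stereocentre in the reactant and an alkene carbon in the product, with its methyl group trans to C5 across C7-C1 as drawn. How high is the barrier to this ring opening?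

Energies are electronic, at B3LYP-D3(BJ)/def2-SVP; the barrier is counted from the minimum at the reactant end of the path; each number in a solvent rests on single points at the gas-phase geometries and is set against the gas phase; 0.5 kcal/mol or less counts as about the same. The calculation finds a barrier of 52.4 kcal/mol in the gas phase. For acetonitrile, the conductor-like model raises the barrier by 2.0 kcal/mol; SMD raises it by 3.4 kcal/mol. For toluene, the conductor-like model raises the barrier by 1.1 kcal/mol; SMD raises it by 2.6 kcal/mol. In the conductor-like model the barrier comes out 0.9 kcal/mol higher in acetonitrile than in toluene. The charges are IAO charges. The labelled atoms are, as drawn, the ring carbons C1, C3, C4, C5 and C7 and the carbonyl oxygen O8, and the bonds that change at them are C7-C3, C4-C3, C7-C1, C5-C4, C3-O8 and C1-C5. Signs aside, the labelled atoms bear 0.40 e less charge at the transition state than at the reactant end of the path. Of every 100 steps computed alike whose labelled atoms bear over 0.10 e less charge, signs aside, at the transition state, acetonitrile in the conductor-like model lowers the barrier in 31, leaves it about the same in 36 and raises it in 33: this step is one of the 33 with the higher barrier; in SMD acetonitrile raises this step's barrier.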